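What barrier does the step `CO[c:7]1[cH:5][cH:4]o[cH:3]1.CC/[CH:9]=[N:1]/C>>CC[C@@H:9]1[C@@H:3]2O[C@@H:4]([CH:5]=[C:7]2OC)[N:1]1C` have at each level of theory applied to one set of optimised structures, and how far does each level stand from the level of the geometry?

Two bonds have to be made: C3-C9, which joins a ring carbon next to the ring oxygen to C9, the carbon bearing the ethyl group, and C4-N1, which joins the other ring carbon next to that oxygen to N1, the nitrogen bearing the methyl group. No bond breaks outright. C9-N1 drops to a single bond. In the five-membered ring, where C7 bears the methoxy group, C3-C7 and C5-C4 each drop to a single bond, and C7-C5 rises to a double bond. The ring oxygen stays bonded to C3 and C4, so in the product it bridges these two carbons. As drawn, from left to right, this step is a hetero-Diels-Alder reaction of a diene with a heterodienophile.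

At the saddle point the reacting atoms form a ring of six atoms, and the transition state is exo. That saddle point and the minima on both sides were optimised at B3LYP-D3(BJ)/def2-SVP; every other level in this answer is a single point on those structures. Here the level is B3LYP-D3(BJ)/def2-SVP in the gas phase, energies are told in electronic energy and a barrier is measured from the separated molecules, save where something else is named. Three things are open. In which direction does each other level shift the barrier, and by how much? What does the dispersion term do to it? What sign does the reaction energy take at each level?

The shifts come first. With the dispersion term gone and a different basis set in place, set against B3LYP-D3(BJ)/def2-SVP, B3LYP/6-31G(d)//B3LYP-D3(BJ)/def2-SVP raises the barrier, counted from the separated molecules, by 8.2 kcal/mol; both barriers are in electronic energy in the gas phase. The next comparison keeps the basis set of the geometry and takes away the dispersion term alone. At B3LYP-D3(BJ)/def2-SVP, in electronic energy, the D3(BJ) dispersion term lowers the barrier, counted from the separated molecules, by 9.1 kcal/mol. Now the dispersion term stays and the basis set alone is changed. Set against B3LYP-D3(BJ)/def2-SVP, B3LYP-D3(BJ)/def2-TZVP//B3LYP-D3(BJ)/def2-SVP raises the barrier, counted from the separated molecules, by 4.0 kcal/mol; both barriers are in electronic energy in the gas phase. Another functional enters with M06-2X/6-311+G(d,p). Set against B3LYP-D3(BJ)/def2-SVP, M06-2X/6-311+G(d,p)//B3LYP-D3(BJ)/def2-SVP raises the barrier, counted from the separated molecules, by 1.2 kcal/mol; both barriers are in electronic energy in the gas phase. The same functional is paired with a further basis set in M06-2X/def2-TZVP. Set against B3LYP-D3(BJ)/def2-SVP, M06-2X/def2-TZVP//B3LYP-D3(BJ)/def2-SVP raises the barrier, counted from the separated molecules, by 3.3 kcal/mol; both barriers are in electronic energy in the gas phase.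

Now the barriers themselves, in that order of levels. Level after level on the same structures (the saddle point and the minima on both sides, from B3LYP-D3(BJ)/def2-SVP), the barrier in electronic energy above the separated molecules in the gas phase reads 22.8 kcal/mol at B3LYP-D3(BJ)/def2-SVP, 31.0 kcal/mol at B3LYP/6-31G(d), 31.9 kcal/mol at B3LYP/def2-SVP, 26.8 kcal/mol at B3LYP-D3(BJ)/def2-TZVP, 24.0 kcal/mol at M06-2X/6-311+G(d,p) and 26.1 kcal/mol at M06-2X/def2-TZVP.

What remains is the energy of the whole step, from the two reactants to the bridged product. The level of the geometry assigns the step a reaction energy that comes to -4.2 kcal/mol between the separate, relaxed molecules of the two sides, in electronic energy at B3LYP-D3(BJ)/def2-SVP in the gas phase. The first single point assigns it a reaction energy that comes to 3.7 kcal/mol between the separate, relaxed molecules of the two sides, in electronic energy at B3LYP/6-31G(d)//B3LYP-D3(BJ)/def2-SVP in the gas phase. Next stands a reaction energy that comes to 4.8 kcal/mol between the separate, relaxed molecules of the two sides, in electronic energy at B3LYP/def2-SVP//B3LYP-D3(BJ)/def2-SVP in the gas phase. Then comes a reaction energy that comes to 0.9 kcal/mol between the separate, relaxed molecules of the two sides, in electronic energy at B3LYP-D3(BJ)/def2-TZVP//B3LYP-D3(BJ)/def2-SVP in the gas phase. The other functional enters with a reaction energy that comes to -8.0 kcal/mol between the separate, relaxed molecules of the two sides, in electronic energy at M06-2X/6-311+G(d,p)//B3LYP-D3(BJ)/def2-SVP in the gas phase. Its second basis set gives a reaction energy that comes to -5.6 kcal/mol between the separate, relaxed molecules of the two sides, in electronic energy at M06-2X/def2-TZVP//B3LYP-D3(BJ)/def2-SVP in the gas phase.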